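How high is the barrier when this azide adds to this alkyne, and how much does the number differ from one level of theory to another?

Let us begin with the drawing, before any number: `Clc1ccc([N:6]=[N+:1]=[N-:3])cc1.Br[C:5]#[CH:2]>>Clc1ccc(-[n:6]2[n:1][n:3][c:5](Br)[cH:2]2)cc1`. Read the azide from its ring end. N6 carries the benzene ring, and that ring bears a chlorine para to N6. N1 stands in the middle of the nitrogen chain with a formal plus charge, and N3 stands at the free end with a formal minus charge. In the alkyne, C5 carries the bromine and C2 carries the hydrogen. On the right of the arrow, N6 is bonded to C2 and N3 is bonded to C5, so two bonds form. The product holds a five-membered ring of three nitrogens and two carbons. The step drawn here, read from left to right, is a 1,3-dipolar cycloaddition of an azide to an alkyne.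

The saddle point and the minima on both sides were optimised at B3LYP-D3(BJ)/def2-SVP, and five other levels are single points on those structures. So your question comes in three parts. How high is the barrier at the level of the geometry? What does each single point give? By how much does each one differ from the level of the geometry?

The level is B3LYP-D3(BJ)/def2-SVP in the gas phase, the energies are given in electronic energy and a barrier is counted from the separated molecules, unless something else is named. The step has to pass a 15.6 kcal/mol barrier at B3LYP-D3(BJ)/def2-SVP in the gas phase, in electronic energy, above the separated molecules. With another basis set, the same structures carry a 13.7 kcal/mol barrier at B3LYP-D3(BJ)/6-31G(d)//B3LYP-D3(BJ)/def2-SVP in the gas phase, in electronic energy, above the separated molecules. The next single point comes to a 19.0 kcal/mol barrier at B3LYP/6-31G(d)//B3LYP-D3(BJ)/def2-SVP in the gas phase, in electronic energy, above the separated molecules. Moving on to the remaining three levels, the saddle point has a 20.0 kcal/mol barrier at ωB97X-D/def2-SVP//B3LYP-D3(BJ)/def2-SVP in the gas phase, in electronic energy, above the separated molecules. The following level gives a 20.8 kcal/mol barrier at ωB97M-V/def2-TZVP//B3LYP-D3(BJ)/def2-SVP in the gas phase, in electronic energy, above the separated molecules. The series closes with a 23.7 kcal/mol barrier at M06-2X/def2-TZVP//B3LYP-D3(BJ)/def2-SVP in the gas phase, in electronic energy, above the separated molecules.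

Now the whole step, from the two molecules on the left to the ring on the right. The level of the geometry has a reaction energy of -73.8 kcal/mol at B3LYP-D3(BJ)/def2-SVP in the gas phase, in electronic energy, between the separate, relaxed molecules of the two sides. The single points, in the same sequence, begin with a reaction energy of -77.2 kcal/mol at B3LYP-D3(BJ)/6-31G(d)//B3LYP-D3(BJ)/def2-SVP in the gas phase, in electronic energy, between the separate, relaxed molecules of the two sides. Next comes a reaction energy of -71.8 kcal/mol at B3LYP/6-31G(d)//B3LYP-D3(BJ)/def2-SVP in the gas phase, in electronic energy, between the separate, relaxed molecules of the two sides. The third entry is a reaction energy of -80.0 kcal/mol at ωB97X-D/def2-SVP//B3LYP-D3(BJ)/def2-SVP in the gas phase, in electronic energy, between the separate, relaxed molecules of the two sides. The fourth is a reaction energy of -75.1 kcal/mol at ωB97M-V/def2-TZVP//B3LYP-D3(BJ)/def2-SVP in the gas phase, in electronic energy, between the separate, relaxed molecules of the two sides. The fifth is a reaction energy of -71.1 kcal/mol at M06-2X/def2-TZVP//B3LYP-D3(BJ)/def2-SVP in the gas phase, in electronic energy, between the separate, relaxed molecules of the two sides.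

That leaves the third part of your question, the barrier at each single point set against the level of the geometry. For the first single point, going from B3LYP-D3(BJ)/def2-SVP to B3LYP-D3(BJ)/6-31G(d)//B3LYP-D3(BJ)/def2-SVP, in electronic energy in the gas phase, lowers the barrier, counted from the separated molecules, by 1.9 kcal/mol. For the second, going from B3LYP-D3(BJ)/def2-SVP to B3LYP/6-31G(d)//B3LYP-D3(BJ)/def2-SVP, in electronic energy in the gas phase, raises the barrier, counted from the separated molecules, by 3.4 kcal/mol. For the third, going from B3LYP-D3(BJ)/def2-SVP to ωB97X-D/def2-SVP//B3LYP-D3(BJ)/def2-SVP, in electronic energy in the gas phase, raises the barrier, counted from the separated molecules, by 4.4 kcal/mol. For the fourth, going from B3LYP-D3(BJ)/def2-SVP to ωB97M-V/def2-TZVP//B3LYP-D3(BJ)/def2-SVP, in electronic energy in the gas phase, raises the barrier, counted from the separated molecules, by 5.2 kcal/mol. And for the fifth, going from B3LYP-D3(BJ)/def2-SVP to M06-2X/def2-TZVP//B3LYP-D3(BJ)/def2-SVP, in electronic energy in the gas phase, raises the barrier, counted from the separated molecules, by 8.1 kcal/mol.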